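Reading the groups straight off `C[S@:7](=[O:9])[CH2:3]/[CH:5]=[CH:1]/c1cccnc1>>C[S:7][O:9][C@H:1](c1cccnc1)[CH:5]=[CH2:3]`: S7 carries a methyl group and O9 as well as C3, and C3 is a methylene between S7 and the alkene. C5 and C1 are the alkene carbons, drawn trans; C5 bears one hydrogen, and C1 bears one hydrogen and a pyridine ring, joined through the ring carbon one atom removed from the ring nitrogen. The step drawn here, read from left to right, is a [2,3]-sigmatropic rearrangement of an allylic sulfoxide or selenoxide (the Mislow-Evans type). Left side: an allylic sulfoxide with its drawn stereocentre at sulfur. Right side: a sulfenate ester, with O9 on C1 and a terminal vinyl group made of C5 and C3. C1-O9 forms and C3-S7 breaks. C5-C3 rises to a double bond, C1-C5 drops to a single bond, and S7-O9 drops to a single bond. On the right the drawn stereocentre is C1, bearing hydrogen, O9, C5 and the pyridine ring, while S7 has two neighbours, the methyl carbon and O9. At the saddle point the reacting atoms S7, O9, C1, C5 and C3 form a ring of five atoms. The structures are the gas-phase ones throughout, and a solvent model is laid on them in single-point calculations; the level is B3LYP-D3(BJ)/def2-SVP throughout, and the kind of energy is electronic; a barrier is counted from the reactant at its lowest located minimum. For this step the calculation gives a barrier of 12.4 kcal/mol in the gas phase and of 16.2 kcal/mol in a conductor-like polarizable continuum model of acetonitrile: a change of +3.8 kcal/mol. Looking at all 157 counted steps of this class, this change of medium moves the barrier by +2.8 kcal/mol in the median; +1.9 kcal/mol to +3.4 kcal/mol covers eight of ten steps; this step, itself counted, lies above that span. Should a further step of the class come up, its barrier in the gas phase plus 2.8 kcal/mol stands for the one in the conductor-like model of acetonitrile, in most cases within 0.9 kcal/mol, the farthest that the span runs from its median; the margin takes up the spread of the shift: how near a continuum model comes to a real solvent is another matter. Worked through for this step, 12.4 kcal/mol plus 2.8 kcal/mol equals 15.2 kcal/mol; the calculation in the conductor-like model of acetonitrile gives 16.2 kcal/mol, and that leaves 1.0 kcal/mol, outside the margin; the barrier in the gas phase, left as it is, lies 3.8 kcal/mol from the value computed in the conductor-like model of acetonitrile.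

How often such an estimate holds was counted on some computed cases of the class; for further cases it may hold less often.

This step's gas-phase barrier is better taken from ωB97M-V/def2-TZVP, which on the same geometries gives 26.0 kcal/mol.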